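Let us start with what stands on the board. The reactant is `C/[CH:7]=[C:4](C)/[CH:1]=[C:5](/N)O`, a chain of four carbons with two double bonds, running C7, C4, C1, C5. C7 carries a methyl group and a hydrogen. C4 carries the second methyl group. C1 has only a hydrogen. C5, the other end, carries both an amino group and a hydroxyl group. The product is `CC1=C[C@](N)(O)[C@@H]1C`, a ring of four carbons.

Which bonds must change? C5-C7 forms and joins the two ends of the chain. C5-C1 drops to a single bond, C4-C1 rises to a double bond, and C4-C7 drops to a single bond. The reacting atoms make a ring of four atoms at the transition state, and C5 ends up saturated, still holding nitrogen and oxygen.

What would one say from the structures alone? The forecaster reasoned that closing a diene to a four-membered ring destroys conjugation and should cost energy. It reasoned that the lone pairs on nitrogen and oxygen are conjugated into the diene in the reactant, and that the product should give this up. The forecaster thought that the two heteroatom groups on C5 could polarize the developing bond toward C7, and that this would soften the barrier somewhat against a plain hydrocarbon diene. Since the closure was thought to be endothermic, the transition state should look like the product, a late one. The forecaster pictured bond making and the twisting of the two ends as a single continuous motion, so the path would run in one stage.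

Now we walk along the path, and we need conventions for that. For the energies, the level is B3LYP-D3(BJ)/def2-SVP in the gas phase and the energies are given in electronic energy, unless something else is named; a barrier is counted from the minimum at the reactant end of the path. For the bonds, the bond orders are of Wiberg's kind, in the IAO basis.

We look at the two chain ends where the stretch of bond change opens: at 1% of the stretch of the path in which the bonds change the electronic energy at B3LYP-D3(BJ)/def2-SVP in the gas phase is 29.5 kcal/mol above the minimum at the reactant end of the path, with C5-C7 at 2.55 Å (bond order 0.10).

Next we look at the same pair of atoms near the top of the profile: at 49% of that stretch the energy is 43.4 kcal/mol, with C5-C7 at 2.17 Å (bond order 0.47).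

Where does the transition state lie on this stretch? The calculation says that the transition state comes at 48% of the stretch of the path in which the bonds change. For the new bond itself, C5-C7 reaches half of its change at 50% of that stretch. On the position: the blind forecast that the transition state would be late does not hold: judged by how far the bond changes have come, the transition state is central.

How high is the top? The calculation gives a barrier of 43.4 kcal/mol in electronic energy above the minimum at the reactant end of the path at B3LYP-D3(BJ)/def2-SVP in the gas phase. On the same geometries the second method gives a barrier of 43.6 kcal/mol in electronic energy above the minimum at the reactant end of the path at ωB97M-V/def2-TZVP//B3LYP-D3(BJ)/def2-SVP in the gas phase. On the height: the blind forecast of 38.0 kcal/mol for the barrier in electronic energy above the minimum at the reactant end of the path at B3LYP-D3(BJ)/def2-SVP in the gas phase came out 5.4 kcal/mol too low.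

What remains is the shape of the path: the blind forecast that the path would run in one stage holds: along the path the bonds change in one stage.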